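Start with what sits on the reacting atoms in `C[Si](C)(C)[O:9][C:7][CH3:3]>>C[Si](C)(C)[O:9][CH:7]=[CH2:3]`. What do you see on the left? C7 carries two groups: the oxygen O9 and the methyl carbon C3. O9 in turn bears a silicon atom with three methyl groups, and that trimethylsilyl group stays on O9 from one side of the arrow to the other. C3 holds three hydrogens, and H3 is one of them. And on the right? The former H3 now sits on C7, and C3 keeps two hydrogens as a methylene end. The step drawn here, read from left to right, is a 1,2-shift of hydrogen in a singlet carbene.

Which bonds change? H3-C7 forms and H3-C3 breaks, in the same step. C3-C7 rises to a double bond. That much you can read from the drawing.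

Where do the geometries come from? The saddle point and the minima on both sides were optimised at B3LYP-D3(BJ)/def2-SVP, and every other level you meet here is a single point on those geometries. Two questions are open for you now. How high is the barrier for moving H3 across to C7? And how far does that number differ from level to level?

One convention before any energy: barriers are counted from the reactant at its lowest located minimum; unless something else is named they are given in electronic energy, in the gas phase, at B3LYP-D3(BJ)/def2-SVP. For the geometry's own level, the calculation assigns this step a barrier in electronic energy above the reactant at its lowest located minimum at B3LYP-D3(BJ)/def2-SVP in the gas phase that comes to 21.9 kcal/mol.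

Now take the other levels one at a time. The step has a barrier in electronic energy above the reactant at its lowest located minimum at M06-2X/6-311+G(d,p)//B3LYP-D3(BJ)/def2-SVP in the gas phase that comes to 22.5 kcal/mol. Next in line stands a barrier in electronic energy above the reactant at its lowest located minimum at ωB97X-D/6-311+G(d,p)//B3LYP-D3(BJ)/def2-SVP in the gas phase that comes to 23.3 kcal/mol. The last level carries another basis set, and there you read a barrier in electronic energy above the reactant at its lowest located minimum at ωB97X-D/def2-TZVP//B3LYP-D3(BJ)/def2-SVP in the gas phase that comes to 22.5 kcal/mol.

What about the far end of the path? The carbene and `C=CO[Si](C)(C)C` are separated by a reaction energy of -51.6 kcal/mol in electronic energy between the separate, relaxed molecules of the two sides at B3LYP-D3(BJ)/def2-SVP in the gas phase. The next level gives a reaction energy of -50.4 kcal/mol in electronic energy between the separate, relaxed molecules of the two sides at M06-2X/6-311+G(d,p)//B3LYP-D3(BJ)/def2-SVP in the gas phase. Then comes a reaction energy of -49.5 kcal/mol in electronic energy between the separate, relaxed molecules of the two sides at ωB97X-D/6-311+G(d,p)//B3LYP-D3(BJ)/def2-SVP in the gas phase. The list closes with a reaction energy of -50.5 kcal/mol in electronic energy between the separate, relaxed molecules of the two sides at ωB97X-D/def2-TZVP//B3LYP-D3(BJ)/def2-SVP in the gas phase.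

Now go back to the barrier and hold each level against the geometry's own level, in the same order as before. Set against B3LYP-D3(BJ)/def2-SVP, M06-2X/6-311+G(d,p)//B3LYP-D3(BJ)/def2-SVP moves the barrier, counted from the reactant at its lowest located minimum, by 0.6 kcal/mol, which counts as about the same, both in electronic energy in the gas phase. For the second level, set against B3LYP-D3(BJ)/def2-SVP, ωB97X-D/6-311+G(d,p)//B3LYP-D3(BJ)/def2-SVP raises the barrier, counted from the reactant at its lowest located minimum, by 1.3 kcal/mol, both in electronic energy in the gas phase. And for the third, set against B3LYP-D3(BJ)/def2-SVP, ωB97X-D/def2-TZVP//B3LYP-D3(BJ)/def2-SVP moves the barrier, counted from the reactant at its lowest located minimum, by 0.6 kcal/mol, which counts as about the same, both in electronic energy in the gas phase.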